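`C[C:3](C)=[C:9]=O.C[C:6]#[C:7]Br`

Between C3, C9, C6 and C7, which bonds have to be made and broken in `C[C:3](C)=[C:9]=O.C[C:6]#[C:7]Br>>C[C:3]1(C)[C:9](=O)[C:6](C)=[C:7]1Br`? As drawn, from left to right, this step is a [2+2] cycloaddition of a ketene with an alkyne to a cyclobutenone.

What are the two molecules? One, `C[C:3](C)=[C:9]=O`, is the ketene: C3 bears two methyl groups and is doubly bonded to C9, and C9 is doubly bonded to oxygen. The other, `C[C:6]#[C:7]Br`, is the alkyne: C6 and C7 share a triple bond, C6 bears a methyl group and C7 a bromine atom.

Which bonds change? C3-C7 forms and C9-C6 forms, two new bonds, and none breaks. C3-C9 drops to a single bond, and C6-C7 drops to a double bond.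

Where do the groups stand in the product? In `C[C:6]1=[C:7](Br)[C:3](C)(C)[C:9]1=O`, a ring of four carbons, the bromine atom and the two methyl groups stand on adjacent ring atoms, C7 and C3, and the oxygen and the remaining methyl group on adjacent ring atoms, C9 and C6.

All barriers rest on electronic energies from B3LYP-D3(BJ)/def2-SVP; every structure stays as optimised in the gas phase; a solvent model changes the energy alone; the zero of every barrier is the separated molecules. This step has a barrier of 20.0 kcal/mol in the gas phase and one of 19.1 kcal/mol in a conductor-like polarizable continuum model of toluene; that makes a shift of -0.9 kcal/mol. Among the steps counted for the class, 102 in all, the barrier shifts by a median of -0.9 kcal/mol, in eight of ten steps by -1.5 kcal/mol to -0.2 kcal/mol; this step, itself counted, lies within that span. For a further step that belongs to this class, the estimate of the barrier in the conductor-like model of toluene is the value in the gas phase less 0.9 kcal/mol, plus or minus 0.7 kcal/mol, the farthest that the span runs from its median; such a margin leaves the continuum model's own error aside; more than half of the median shift is margin here (0.7 kcal/mol of 0.9 kcal/mol): the direction carries to a further step, the size much less so. For the step at hand, 20.0 kcal/mol less 0.9 kcal/mol gives 19.1 kcal/mol, the very value computed in the conductor-like model of toluene, to the tenth; the barrier in the gas phase, left as it is, lies 0.9 kcal/mol from the value computed in the conductor-like model of toluene.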